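`CCC[C:2]#[N+:7][S-:6].c1cc([C:1]#[CH:8])ccn1>>CCC[c:2]1[n:7][s:6][c:1](-c2ccncc2)[cH:8]1`

`COC(=O)C[C:2]#[N+:7][S-:6].c1cc([C:1]#[CH:8])ccn1>>COC(=O)C[c:2]1[n:7][s:6][c:1](-c2ccncc2)[cH:8]1`

Read from left to right, both reactions drawn here are of one class: each is a 1,3-dipolar cycloaddition of a nitrile sulfide to an alkyne.

The single change between the two structures is the group on C2: a propyl group in the propyl member, a (methoxycarbonyl)methyl group in the (methoxycarbonyl)methyl member. In each reaction one molecule is the nitrile sulfide, a chain of C2, N7 and S6 with a triple bond C2-N7, a formal positive charge on N7 and a formal negative charge on S6. The other molecule is the same in both members: an ethynylpyridine whose terminal alkyne is C1 and C8. C1 is bonded to the pyridine ring, at the ring carbon opposite the ring nitrogen, and C8 carries a hydrogen. Two bonds form in both members: C2-C8 joins the nitrile carbon to the terminal alkyne carbon, and S6-C1 joins the sulfur to the alkyne carbon that bears the pyridine ring. No bond breaks as drawn: C2-N7 and C8-C1, triple in the reactants, remain as ring bonds in the product. The changed group sits directly on C2, an atom at which a new bond forms. In the propyl member a three-carbon chain is attached there; in the (methoxycarbonyl)methyl member a methylene carbon is attached there, bonded in turn to the carbonyl carbon of a methyl ester. Each product is an isothiazole, a five-membered ring with sulfur and nitrogen bonded to each other and no formal charges. Around that ring the atoms stand in the order C2, N7, S6, C1, C8.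

A barrier means, for both members, the height above the separated molecules; both media use one set of geometries, optimised in the gas phase; at 1.0 kcal/mol or less a gap counts as too close to call; electronic energy and the level B3LYP-D3(BJ)/def2-SVP apply to every barrier here. In the gas phase one finds a barrier of 5.3 kcal/mol for the propyl member and of 3.7 kcal/mol for the (methoxycarbonyl)methyl member, a gap of 1.6 kcal/mol with the (methoxycarbonyl)methyl member as the lower. The barriers in a conductor-like polarizable continuum model of toluene are 6.7 kcal/mol for the propyl member and 5.8 kcal/mol for the (methoxycarbonyl)methyl member; with 0.9 kcal/mol between the two, the barriers are too close to call. The barriers move by +1.4 kcal/mol for the propyl member and by +2.1 kcal/mol for the (methoxycarbonyl)methyl member between the gas phase and the conductor-like model of toluene; the gap between the two, counted as the (methoxycarbonyl)methyl member's barrier less the propyl member's, changes from -1.6 kcal/mol to -0.9 kcal/mol, by 0.7 kcal/mol. With 343 pairs of 273 reactions of this class counted, 1.2 kcal/mol is the median size of a barrier's move and 0.1 kcal/mol that of a gap's; eight of ten gaps move by 0.3 kcal/mol or less; the order that is called in the gas phase, in 116 pairs, stands in the conductor-like model of toluene in 105, is turned round in none and is too close to call in 11; this pair is one of those counted. For a further pair of this class, the gap in the gas phase carries over to the conductor-like model of toluene as it is, within 0.3 kcal/mol in eight cases of ten; a single barrier is another matter: its median move, 1.2 kcal/mol, is at least twice the gap's, 0.1 kcal/mol; none of these numbers says how accurate the continuum model is. This pair's gap moves by 0.7 kcal/mol, beyond the allowance of 0.3 kcal/mol; the (methoxycarbonyl)methyl member has the lower barrier in the gas phase; in the conductor-like model of toluene the two are too close to call.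

How often such an estimate holds was counted on some computed cases of the class; for further cases it may hold less often.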